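`CO[C:1]1=[C:8](c2ncco2)[CH2:7][S:9](=O)(=O)[CH2:2]1`

One group separates the two rings: the substituent on C8 is oxazol-2-yl in `CO[C:1]1=[C:8](c2ncco2)[CH2:7][S:9](=O)(=O)[CH2:2]1` and isopropoxy in `CO[C:1]1=[C:8](OC(C)C)[CH2:7][S:9](=O)(=O)[CH2:2]1`. Nothing else differs, neither the methoxy group on C1 nor the two oxygens on S9. The labelled reaction of the oxazol-2-yl member is `CO[C:1]1=[C:8](c2ncco2)[CH2:7][S:9](=O)(=O)[CH2:2]1>>CO[C:1]([C:8](c1ncco1)=[CH2:7])=[CH2:2].O=[S:9]=O`, and the isopropoxy member is drawn the same way. Read from the drawing, C7-S9 and C2-S9 break, sulfur dioxide leaves, and the ring gives way to an open-chain diene. C7-C8 rises to a double bond, C1-C2 rises to a double bond and C8-C1 drops to a single bond.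

Where does the change sit? C8 carries the group, C8 is joined to C7, and C7 holds one of the two bonds to sulfur. C2 holds the other, with C1 between C2 and C8. Two things have to be established: what the exchange does to the barrier, and what it does to each bond to sulfur at the transition state. A drawing settles neither.

Numbers are needed, and they need a convention. Throughout, unless the sentence names something else, read every energy as electronic energy at ωB97M-V/def2-TZVP on geometries from B3LYP-D3(BJ)/def2-SVP in the gas phase and every barrier as measured from the reactant at its lowest located minimum. What, then, does the exchange of the group do to the barrier? From the isopropoxy member to the oxazol-2-yl member the barrier in electronic energy above the reactant at its lowest located minimum at ωB97M-V/def2-TZVP//B3LYP-D3(BJ)/def2-SVP in the gas phase goes up by 1.1 kcal/mol, from 32.4 kcal/mol to 33.5 kcal/mol.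

That figure covers the whole step and leaves open what each bond is doing at the transition state. Bond orders are Wiberg bond orders in the IAO basis, at B3LYP-D3(BJ)/def2-SVP. The group stands next to C7, and the question to open with concerns C7-S9: how far has this bond come in each member? The share of its change in bond order that C7-S9 has made at the transition state of the isopropoxy member, 33%, is smaller than that at the transition state of the oxazol-2-yl member, 61%. And what of C2-S9, with C1 between its carbon and C8? The share of its change in bond order that C2-S9 has made at the transition state of the isopropoxy member, 57%, is larger than that at the transition state of the oxazol-2-yl member, 44%. Setting the two bonds of one structure against each other, at the transition state of the isopropoxy member, C2-S9 is further along than C7-S9.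

A sceptic still wants the pair of bonds seen as a pair. How much have they changed on average? The mean share of their change in bond order that the two breaking bonds have made at the transition state of the oxazol-2-yl member, 53%, is larger than that at the transition state of the isopropoxy member, 45%. How evenly do they change? The synchronicity at the transition state of the oxazol-2-yl member, 0.84, is larger than that at the transition state of the isopropoxy member, 0.74. Where on the path does each saddle point stand? The transition state is central in both members. And where does the step end? The reaction energy in electronic energy between the separate, relaxed molecules of the two sides at ωB97M-V/def2-TZVP//B3LYP-D3(BJ)/def2-SVP in the gas phase for the oxazol-2-yl member, 15.6 kcal/mol, is higher than that for the isopropoxy member, 11.2 kcal/mol.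

What of the barriers at the level used for the geometries? The barrier in electronic energy above the reactant at its lowest located minimum at B3LYP-D3(BJ)/def2-SVP in the gas phase for the oxazol-2-yl member, 20.6 kcal/mol, is higher than that for the isopropoxy member, 18.1 kcal/mol.

Does the share that C7-S9 has made go along with the barrier in this pair?

In this pair the lower barrier in electronic energy above the reactant at its lowest located minimum at ωB97M-V/def2-TZVP//B3LYP-D3(BJ)/def2-SVP in the gas phase goes with the smaller share of its change in bond order that C7-S9 has made at the transition state.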